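The forecaster thought at once of the trifluoromethyl group on the alkyne. The step as drawn is `COc1cccc(/[CH:5]=[S+:6]/[O-:3])c1.FC(F)(F)[C:7]#[CH:9]>>COc1cccc([C@H:5]2[S:6][O:3][CH:9]=[C:7]2C(F)(F)F)c1`. The step drawn here, read from left to right, is a 1,3-dipolar cycloaddition of a sulfine (a thiocarbonyl oxide) to an alkyne. Partner A is `COc1cccc(/[CH:5]=[S+:6]/[O-:3])c1`, which bears O3, C5 and S6, and partner B is `[CH:9]#[C:7]C(F)(F)F`, which bears C7 and C9.

The forecaster reasoned that the trifluoromethyl group would pull electrons away from C7 and make it the electrophilic end of the triple bond, probably a mistake, since in such an alkyne that end is normally the terminal carbon C9. From that premise it reasoned that the attack of the sulfine carbon C5 on C7 would be the main bonding event, with the terminal carbon C9 left to pair with O3. The forecaster pictured O3-C9 as a weaker contact and, mistakenly, as one with a longer natural distance, though a carbon-oxygen single bond is naturally shorter than a carbon-carbon one. It expected C5-C7 to be well developed at the transition state and O3-C9 to stay clearly longer. The forecaster reasoned that a stiff triple bond and the lost conjugation of the sulfine would work against a reactive sulfine and an activated alkyne, and that the barrier would come out between these pulls. The forecaster reasoned that making two new bonds from a pi bond and a dipole would release a lot of energy, and that the transition state would therefore come early.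

Now to the calculation, and to the shape of the path. The path runs in one stage. The reacting atoms at the transition state form a ring of five atoms.

Take the new carbon-carbon bond. The finished ring shows C5-C7 measuring 1.52 Å at the product end of the path, and the optimised saddle point has C5-C7 measuring 2.35 Å at the transition state. The forecast of 2.20 Å for C5-C7 is 0.15 Å shorter than the calculated value and counts as a hit.

The new bond to oxygen comes next. The product holds O3-C9 measuring 1.34 Å at the product end of the path, and the saddle point has O3-C9 measuring 2.01 Å at the transition state. The forecast of 2.60 Å for O3-C9 is 0.59 Å longer than the calculated value. The guess that O3-C9 would stay clearly longer than C5-C7 does not hold: it is the shorter of the two at the transition state.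

Distances are one way to read a bond, and electron sharing is another. The bond orders are of Wiberg's kind, in the IAO basis and the charges are IAO charges, at B3LYP-D3(BJ)/def2-SVP. The two new contacts show a bond order of 0.26 for C5-C7 at the transition state and a bond order of 0.36 for O3-C9. The bonds already present in the two partners stand at a bond order of 1.33 for C5-S6, a bond order of 2.47 for C7-C9 and a bond order of 1.13 for S6-O3.

Progress along the path is the next question. C5-C7 has made 26% of its change in bond order, and O3-C9 has made 30% of its change in bond order. At the transition state, O3-C9 and C5-C7 are about equally far along. On average the two forming bonds stand at 28% of their change in bond order at the transition state. The blind forecast that the transition state would be early holds: this is an early transition state.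

Then there is the matter of what passes between the two molecules. Partner A has given up 0.07 e of charge at the transition state, and partner B has taken up 0.07 e of charge at the transition state.

The energies come last. The level is ωB97M-V/def2-TZVP//B3LYP-D3(BJ)/def2-SVP in the gas phase and the energies are given in enthalpy, unless something else is named; a barrier is counted from the complex of the two partners. The orbitals of the two molecules set the scene. Partner A has the HOMO of partner A at -6.1 eV at B3LYP-D3(BJ)/def2-SVP and the LUMO of partner A at -2.6 eV at B3LYP-D3(BJ)/def2-SVP. Partner B has the HOMO of partner B at -8.9 eV at B3LYP-D3(BJ)/def2-SVP and the LUMO of partner B at -0.3 eV at B3LYP-D3(BJ)/def2-SVP. For the two possible pairings of these orbitals, the gap from the HOMO of partner B to the LUMO of partner A at B3LYP-D3(BJ)/def2-SVP, 6.3 eV, is larger than the gap from the HOMO of partner A to the LUMO of partner B at B3LYP-D3(BJ)/def2-SVP, 5.8 eV.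

Each molecule has to change shape to reach the saddle point, and that has a price. The electronic distortion energy of partner A at B3LYP-D3(BJ)/def2-SVP in the gas phase, 8.9 kcal/mol, is smaller than that of partner B, 10.4 kcal/mol. Between the two bent molecules stands an electronic interaction energy of -14.6 kcal/mol between the two distorted partners at the transition state at B3LYP-D3(BJ)/def2-SVP in the gas phase. The 8.9 kcal/mol of electronic energy to distort partner A, the 10.4 kcal/mol of electronic energy to distort partner B and the electronic interaction energy of -14.6 kcal/mol between them add up to the barrier of 4.7 kcal/mol in electronic energy above the separated molecules at B3LYP-D3(BJ)/def2-SVP in the gas phase.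

Over the whole path, the calculation gives a reaction energy of -50.3 kcal/mol in enthalpy between the minima at the two ends of the path at ωB97M-V/def2-TZVP//B3LYP-D3(BJ)/def2-SVP in the gas phase. The climb to the saddle point comes out as a barrier of 20.5 kcal/mol in enthalpy above the complex of the two partners at ωB97M-V/def2-TZVP//B3LYP-D3(BJ)/def2-SVP in the gas phase. The blind forecast of 14.0 kcal/mol for the barrier in enthalpy above the complex of the two partners at ωB97M-V/def2-TZVP//B3LYP-D3(BJ)/def2-SVP in the gas phase lies 6.5 kcal/mol under the calculated value.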